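A: Start with the drawing: `C[S@:4](=[O:5])[C:3](C)(CC(F)(F)F)[CH3:1]>>C[S:4][OH:5].C[C:3](CC(F)(F)F)=[CH2:1]`. S4 carries a methyl group and the oxygen O5, and it is bonded to C3. C3 carries three carbon groups: a methyl group, the methyl carbon C1 with its hydrogen H1, and a methylene that ends in a trifluoromethyl group.

B: What has to change to reach the right-hand side?

A: H1-O5 forms and H1-C1 breaks. C3-S4 breaks too, S4-O5 drops from a double to a single bond, and C1-C3 gains double-bond character. One product keeps the methyl group on sulfur and has the former H1 on O5. In the other, C1 is a methylene end doubly bonded to C3.

B: What name does the step go by?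

A: The step drawn here, read from left to right, is a sulfoxide syn elimination.

B: Which structures stand behind the energies?

A: The saddle point and the minima on both sides were optimised at B3LYP-D3(BJ)/def2-SVP. Every other level here is a single point on those structures.

B: Two questions, then. How high is the saddle point above the reactant? And how far does that number differ from one level to another?

A: First the convention: unless the sentence names something else, read every energy as electronic energy at B3LYP-D3(BJ)/def2-SVP in the gas phase and every barrier as measured from the reactant at its lowest located minimum. The calculation finds a barrier that comes to 22.4 kcal/mol above the reactant at its lowest located minimum, in electronic energy at B3LYP-D3(BJ)/def2-SVP in the gas phase. Across the two sides of the step there is a reaction energy of 12.6 kcal/mol between the separate, relaxed molecules of the two sides, in electronic energy at B3LYP-D3(BJ)/def2-SVP in the gas phase.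

B: What does B3LYP/def2-SVP give as a single point?

A: That single point yields a barrier that comes to 21.3 kcal/mol above the reactant at its lowest located minimum, in electronic energy at B3LYP/def2-SVP//B3LYP-D3(BJ)/def2-SVP in the gas phase. Beside it stands a reaction energy of 3.9 kcal/mol between the separate, relaxed molecules of the two sides, in electronic energy at B3LYP/def2-SVP//B3LYP-D3(BJ)/def2-SVP in the gas phase. In terms of the shift, going from B3LYP-D3(BJ)/def2-SVP to B3LYP/def2-SVP//B3LYP-D3(BJ)/def2-SVP, in electronic energy in the gas phase, lowers the barrier, counted from the reactant at its lowest located minimum, by 1.1 kcal/mol.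

B: And with the other basis set, B3LYP/6-31G(d)?

A: The step now shows a barrier that comes to 25.1 kcal/mol above the reactant at its lowest located minimum, in electronic energy at B3LYP/6-31G(d)//B3LYP-D3(BJ)/def2-SVP in the gas phase. With it comes a reaction energy of 7.5 kcal/mol between the separate, relaxed molecules of the two sides, in electronic energy at B3LYP/6-31G(d)//B3LYP-D3(BJ)/def2-SVP in the gas phase. As for the shift, going from B3LYP-D3(BJ)/def2-SVP to B3LYP/6-31G(d)//B3LYP-D3(BJ)/def2-SVP, in electronic energy in the gas phase, raises the barrier, counted from the reactant at its lowest located minimum, by 2.7 kcal/mol.

B: Then PBE0-D3(BJ)/def2-SVP, on the basis set of the optimisation?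

A: Here the step has a barrier that comes to 24.9 kcal/mol above the reactant at its lowest located minimum, in electronic energy at PBE0-D3(BJ)/def2-SVP//B3LYP-D3(BJ)/def2-SVP in the gas phase. Its two sides are separated by a reaction energy of 17.0 kcal/mol between the separate, relaxed molecules of the two sides, in electronic energy at PBE0-D3(BJ)/def2-SVP//B3LYP-D3(BJ)/def2-SVP in the gas phase. Set against the geometry's own level, going from B3LYP-D3(BJ)/def2-SVP to PBE0-D3(BJ)/def2-SVP//B3LYP-D3(BJ)/def2-SVP, in electronic energy in the gas phase, raises the barrier, counted from the reactant at its lowest located minimum, by 2.5 kcal/mol.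

B: Next, ωB97X-D/def2-SVP?

A: This single point has a barrier that comes to 27.9 kcal/mol above the reactant at its lowest located minimum, in electronic energy at ωB97X-D/def2-SVP//B3LYP-D3(BJ)/def2-SVP in the gas phase. Next to that stands a reaction energy of 12.4 kcal/mol between the separate, relaxed molecules of the two sides, in electronic energy at ωB97X-D/def2-SVP//B3LYP-D3(BJ)/def2-SVP in the gas phase. For the shift, going from B3LYP-D3(BJ)/def2-SVP to ωB97X-D/def2-SVP//B3LYP-D3(BJ)/def2-SVP, in electronic energy in the gas phase, raises the barrier, counted from the reactant at its lowest located minimum, by 5.5 kcal/mol.

B: Last, M06-2X/6-311+G(d,p), which brings a basis set of its own?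

A: The calculation arrives at a barrier that comes to 29.3 kcal/mol above the reactant at its lowest located minimum, in electronic energy at M06-2X/6-311+G(d,p)//B3LYP-D3(BJ)/def2-SVP in the gas phase. The two sides show a reaction energy of 9.9 kcal/mol between the separate, relaxed molecules of the two sides, in electronic energy at M06-2X/6-311+G(d,p)//B3LYP-D3(BJ)/def2-SVP in the gas phase. Finally, going from B3LYP-D3(BJ)/def2-SVP to M06-2X/6-311+G(d,p)//B3LYP-D3(BJ)/def2-SVP, in electronic energy in the gas phase, raises the barrier, counted from the reactant at its lowest located minimum, by 6.9 kcal/mol. Outside that comparison, ωB97M-V/def2-TZVP, which benchmarks usually find more accurate, gives this step a barrier of 34.7 kcal/mol and a reaction energy of +17.6 kcal/mol on the same geometries.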